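`C=[CH:4][N:1](C)O.N[CH:3]=[CH2:7]`

Four atoms make up the ring at the saddle point: N1, C4, C3 and C7. I place them on the drawn molecules. In `C=[CH:4][N:1](C)O`, N1 carries a methyl group and a hydroxy group, and C4 is the inner carbon of a vinyl group bound to N1. In `[CH2:7]=[CH:3]N`, C3 bears the amino group and is double-bonded to the methylene end, C7. Now the product, `C=[CH:4][C@H:3](N)[CH2:7][N:1](C)O`. C3 holds the amino group and the vinyl group. C7 is a methylene carbon bonded to N1. So the vinyl group has passed from N1 to C3. I write out the changes: C4-C3 forms, N1-C7 forms, N1-C4 breaks, and C3-C7 drops to a single bond.

The geometries come from B3LYP-D3(BJ)/def2-SVP: the saddle point and the minima on both sides were optimised there. Every other level is a single point on those geometries. That leaves me two questions. How high is this saddle point? How far does that number differ from level to level?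

I fix my convention now: barriers are counted from the separated molecules; unless something else is named they are given in electronic energy, in the gas phase, at B3LYP-D3(BJ)/def2-SVP. I take the shifts one at a time. I begin with M06-2X/def2-TZVP: in electronic energy in the gas phase, the change from B3LYP-D3(BJ)/def2-SVP to M06-2X/def2-TZVP//B3LYP-D3(BJ)/def2-SVP raises the barrier, counted from the separated molecules, by 2.1 kcal/mol. Now ωB97M-V/def2-TZVP: in electronic energy in the gas phase, the change from B3LYP-D3(BJ)/def2-SVP to ωB97M-V/def2-TZVP//B3LYP-D3(BJ)/def2-SVP raises the barrier, counted from the separated molecules, by 3.1 kcal/mol.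

That settles the shifts. Now I write down the barriers themselves. On the geometries optimised at B3LYP-D3(BJ)/def2-SVP, the saddle point's and those of the minima on both sides, the barrier in electronic energy above the separated molecules in the gas phase comes to 56.1 kcal/mol at B3LYP-D3(BJ)/def2-SVP, 58.1 kcal/mol at M06-2X/def2-TZVP and 59.2 kcal/mol at ωB97M-V/def2-TZVP.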